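`O[C@@H](CN[CH:2]=[O:4])[CH3:9]`

Look at the ring of four reacting atoms at the saddle point, C2, O4, H9 and C9, and find those atoms in the reaction as drawn: `O[C@@H](CN[CH:2]=[O:4])[CH3:9]>>O[C@H]1CN[C@H:2]([OH:4])[CH2:9]1`. The steps of one class all share one pattern of changing bonds between the same elements; in this step a carbon-carbon bond forms, a hydrogen-oxygen bond forms, a carbon-hydrogen bond breaks and a carbon-oxygen double bond becomes a single bond; the members are steps that start from one molecule, taken from two public data sets and computed anew. Membership goes by the changing bonds and by which of them share an atom, not by what else the molecule bears; the largest member has 10 non-hydrogen atoms.

What is the reactant? You have one open chain: a formamide whose nitrogen bears a methylene, then a carbon with a hydroxyl group, and that carbon ends in a methyl group. What sits at C2? It is the formyl carbon, double-bonded to O4, and it carries one hydrogen and the amide nitrogen. What sits at C9? It is the methyl carbon, with three hydrogens, H9 among them, and its one carbon neighbour bears the hydroxyl group. How far apart are C2 and C9 in the chain? Between them stand the amide nitrogen, the methylene and the hydroxyl-bearing carbon. Which bonds change? C9-H9 breaks and O4-H9 forms. C9-C2 forms, and C2-O4 drops to a single bond. What do you have in the product? A new five-membered ring of four carbons and one nitrogen. C2 now bears a hydroxyl group made of O4 and the former H9, and C9 is a ring methylene.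

In this class one molecule passes through the saddle point; level, geometries and harmonic frequencies: B3LYP-D3(BJ)/def2-SVP, gas phase; both barriers count from the minimum at the reactant end of the path. At absolute zero the vibrations still hold energy, the zero-point energy; its change up to the saddle point corrects the electronic barrier. In electronic energy the barrier is 85.6 kcal/mol, with zero-point energy 81.9 kcal/mol: this step's correction comes to -3.7 kcal/mol. 96 steps counted for the class: a median correction of -3.5 kcal/mol, four in five between -4.5 kcal/mol and -2.6 kcal/mol; this step's correction lies inside that range. With 3.5 kcal/mol taken off, the electronic barrier met the barrier with zero-point energy within 1.0 kcal/mol in at least four of five counted steps; the same serves for a further step of the class. On this step the rule predicts 82.1 kcal/mol, the calculation finds 81.9 kcal/mol, 0.2 kcal/mol away, inside the margin.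

How often such an estimate holds was counted on some computed cases of the class; for further cases it may hold less often.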